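The ring of atoms in which the bonds change at the saddle point of `COC/[CH:5]=[CH:9]/[CH:4]=[CH2:3].COC(=O)C[CH:1]=[O:7]>>COC[C@@H:5]1[CH:9]=[CH:4][CH2:3][C@@H:1](CC(=O)OC)[O:7]1` has six members, C3, C4, C9, C5, O7 and C1, and the transition state is exo. The step drawn here, read from left to right, is a hetero-Diels-Alder reaction of a diene with a heterodienophile.

The structures show where each atom comes from. The four carbons C3, C4, C9 and C5 form the chain of `[CH2:3]=[CH:4]/[CH:9]=[CH:5]/COC`, with a methylene end at C3 and a methoxymethyl group on C5. The aldehyde `COC(=O)C[CH:1]=[O:7]` brings C1 and O7, and C1 carries the side chain that ends in the ester group. In `COC[C@@H:5]1[CH:9]=[CH:4][CH2:3][C@@H:1](CC(=O)OC)[O:7]1` these six atoms stand in one ring. C3-C1 forms and C5-O7 closes the ring. C1-O7 drops to a single bond, C3-C4 drops to a single bond, C9-C5 drops to a single bond and C4-C9 rises to a double bond.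

The saddle point and the minima on both sides were optimised at B3LYP-D3(BJ)/def2-SVP, and every other level named below is a single point on those geometries. The level is B3LYP-D3(BJ)/def2-SVP in the gas phase, the energies are given in electronic energy and a barrier is counted from the separated molecules, unless something else is named. How high is this saddle point at that level? How far does the number differ when the dispersion term is removed, when the basis set changes, and when another functional takes over? And what becomes of the reaction energy across the same levels?

The dispersion term comes first, as a term of its own: at B3LYP-D3(BJ)/def2-SVP, in electronic energy, the D3(BJ) dispersion term lowers the barrier, counted from the separated molecules, by 12.1 kcal/mol. Next the basis set changes while the functional stays: from B3LYP-D3(BJ)/def2-SVP to B3LYP-D3(BJ)/def2-TZVP//B3LYP-D3(BJ)/def2-SVP the barrier, counted from the separated molecules, rises by 7.0 kcal/mol; both barriers are in electronic energy in the gas phase. The following two levels keep that basis set and change the functional. For the first of them, from B3LYP-D3(BJ)/def2-SVP to PBE0-D3(BJ)/def2-TZVP//B3LYP-D3(BJ)/def2-SVP the barrier, counted from the separated molecules, rises by 5.1 kcal/mol; both barriers are in electronic energy in the gas phase. For the second, from B3LYP-D3(BJ)/def2-SVP to ωB97X-D/def2-TZVP//B3LYP-D3(BJ)/def2-SVP the barrier, counted from the separated molecules, rises by 10.6 kcal/mol; both barriers are in electronic energy in the gas phase. The remaining level differs in both functional and basis set: from B3LYP-D3(BJ)/def2-SVP to M06-2X/6-311+G(d,p)//B3LYP-D3(BJ)/def2-SVP the barrier, counted from the separated molecules, rises by 7.5 kcal/mol; both barriers are in electronic energy in the gas phase.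

With the differences stated, the barriers themselves come next, in the same order of levels. The starting value is a barrier of 12.3 kcal/mol in electronic energy above the separated molecules at B3LYP-D3(BJ)/def2-SVP in the gas phase. With the dispersion term removed, the calculation reports a barrier of 24.4 kcal/mol in electronic energy above the separated molecules at B3LYP/def2-SVP//B3LYP-D3(BJ)/def2-SVP in the gas phase. The change of basis set leads to a barrier of 19.3 kcal/mol in electronic energy above the separated molecules at B3LYP-D3(BJ)/def2-TZVP//B3LYP-D3(BJ)/def2-SVP in the gas phase. The first change of functional brings a barrier of 17.4 kcal/mol in electronic energy above the separated molecules at PBE0-D3(BJ)/def2-TZVP//B3LYP-D3(BJ)/def2-SVP in the gas phase. The second gives a barrier of 22.9 kcal/mol in electronic energy above the separated molecules at ωB97X-D/def2-TZVP//B3LYP-D3(BJ)/def2-SVP in the gas phase. The remaining level yields a barrier of 19.8 kcal/mol in electronic energy above the separated molecules at M06-2X/6-311+G(d,p)//B3LYP-D3(BJ)/def2-SVP in the gas phase.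

What remains is the other end of the step, the ring `COC[C@@H]1C=CC[C@@H](CC(=O)OC)O1` set against the two starting molecules, in the same order once again. The calculation opens with a reaction energy that comes to -29.4 kcal/mol in electronic energy between the separate, relaxed molecules of the two sides at B3LYP-D3(BJ)/def2-SVP in the gas phase. With the dispersion term removed, the step shows a reaction energy that comes to -20.3 kcal/mol in electronic energy between the separate, relaxed molecules of the two sides at B3LYP/def2-SVP//B3LYP-D3(BJ)/def2-SVP in the gas phase. The change of basis set leads to a reaction energy that comes to -21.1 kcal/mol in electronic energy between the separate, relaxed molecules of the two sides at B3LYP-D3(BJ)/def2-TZVP//B3LYP-D3(BJ)/def2-SVP in the gas phase. The first change of functional brings a reaction energy that comes to -30.6 kcal/mol in electronic energy between the separate, relaxed molecules of the two sides at PBE0-D3(BJ)/def2-TZVP//B3LYP-D3(BJ)/def2-SVP in the gas phase. The second gives a reaction energy that comes to -27.4 kcal/mol in electronic energy between the separate, relaxed molecules of the two sides at ωB97X-D/def2-TZVP//B3LYP-D3(BJ)/def2-SVP in the gas phase. The remaining level yields a reaction energy that comes to -30.8 kcal/mol in electronic energy between the separate, relaxed molecules of the two sides at M06-2X/6-311+G(d,p)//B3LYP-D3(BJ)/def2-SVP in the gas phase.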